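Start with what the drawing itself guarantees, and nothing beyond it: `C/[N+:4]([O-:5])=[CH:8]/C1CC1.C[C:2]#[C:9]CC#N>>C[N:4]1[O:5][C:9](CC#N)=[C:2](C)[C@@H:8]1C1CC1`. In the first molecule, N4 bears a methyl group and a formal positive charge, O5 bears a formal negative charge, and C8, doubly bonded to N4, carries a hydrogen and a cyclopropyl group. In the second molecule, C2 and C9 share a triple bond. C2 carries a methyl group, and C9 carries a methylene that leads on to the cyano group.

The step drawn here, read from left to right, is a 1,3-dipolar cycloaddition of a nitrone to an alkyne.

What must change? Two bonds form, C8-C2 and O5-C9. C8-N4 drops to a single bond, and C2-C9, triple in the reactant, is a double bond in the product. The product therefore has a ring of five atoms, in which the carbon with the cyclopropyl group is bonded to the carbon with the methyl group, and the oxygen to the carbon with the cyano-bearing methylene.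

None of this tells us the height of the barrier, so what has to be known next is where the structures come from. The saddle point and the minima on both sides were optimised at B3LYP-D3(BJ)/def2-SVP, in the gas phase. At the saddle point, the reacting atoms form a ring of five atoms. Every other level here is a single point on those geometries. How high is the barrier, and how far does that number differ from level to level?

Unless the sentence names something else, read every energy as electronic energy at B3LYP-D3(BJ)/def2-SVP in the gas phase and every barrier as measured from the separated molecules. The geometry's own level answers with a barrier that comes to 8.2 kcal/mol in electronic energy above the separated molecules at B3LYP-D3(BJ)/def2-SVP in the gas phase. Is one figure enough for a sceptic? A second level brings a barrier that comes to 17.3 kcal/mol in electronic energy above the separated molecules at B3LYP/def2-SVP//B3LYP-D3(BJ)/def2-SVP in the gas phase. A third brings a barrier that comes to 10.7 kcal/mol in electronic energy above the separated molecules at ωB97X-D/def2-SVP//B3LYP-D3(BJ)/def2-SVP in the gas phase. A fourth brings a barrier that comes to 14.8 kcal/mol in electronic energy above the separated molecules at M06-2X/def2-TZVP//B3LYP-D3(BJ)/def2-SVP in the gas phase.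

The other end of the step needs the same scrutiny: what separates the product from the starting molecules? The calculation assigns the step a -49.0 kcal/mol reaction energy in electronic energy between the separate, relaxed molecules of the two sides at B3LYP-D3(BJ)/def2-SVP in the gas phase. Next comes a -39.5 kcal/mol reaction energy in electronic energy between the separate, relaxed molecules of the two sides at B3LYP/def2-SVP//B3LYP-D3(BJ)/def2-SVP in the gas phase. Then comes a -54.8 kcal/mol reaction energy in electronic energy between the separate, relaxed molecules of the two sides at ωB97X-D/def2-SVP//B3LYP-D3(BJ)/def2-SVP in the gas phase. The remaining entry is a -46.3 kcal/mol reaction energy in electronic energy between the separate, relaxed molecules of the two sides at M06-2X/def2-TZVP//B3LYP-D3(BJ)/def2-SVP in the gas phase.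

Back to the barrier, then: how large is the gap between the geometry's own level and each of the others? For the first comparison, in electronic energy in the gas phase, the change from B3LYP-D3(BJ)/def2-SVP to B3LYP/def2-SVP//B3LYP-D3(BJ)/def2-SVP raises the barrier, counted from the separated molecules, by 9.1 kcal/mol. For the second, in electronic energy in the gas phase, the change from B3LYP-D3(BJ)/def2-SVP to ωB97X-D/def2-SVP//B3LYP-D3(BJ)/def2-SVP raises the barrier, counted from the separated molecules, by 2.5 kcal/mol. For the remaining one, in electronic energy in the gas phase, the change from B3LYP-D3(BJ)/def2-SVP to M06-2X/def2-TZVP//B3LYP-D3(BJ)/def2-SVP raises the barrier, counted from the separated molecules, by 6.6 kcal/mol.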